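`[CH2:4]=[S+:1][O-:7].C/[CH:2]=[CH:5]\CO`

Start with the ring of five reacting atoms at the saddle point, C4, S1, O7, C5 and C2, in the reaction `[CH2:4]=[S+:1][O-:7].C/[CH:2]=[CH:5]\CO>>C[C@H:2]1[CH2:4][S:1][O:7][C@H:5]1CO`. The step drawn here, read from left to right, is a 1,3-dipolar cycloaddition of a sulfine (a thiocarbonyl oxide) to an alkene.

Now read the drawing with me. On the left, C4 carries a double bond to S1, and S1 carries O7, with a positive formal charge on S1 and a negative one on O7. The partner is an alkene: C2 bears the methyl group, C5 bears the hydroxymethyl group, and a double bond joins them. What must happen to reach the right-hand side? You can read it off. Two bonds form, C4-C2 and O7-C5. C4-S1 drops to a single bond, and C2-C5 drops to a single bond. The shape of this saddle point is exo, with methyl as the reference group.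

Where does the geometry come from? The saddle point and the minima on both sides were optimised at B3LYP-D3(BJ)/def2-SVP. The two other levels, PBE0-D3(BJ)/def2-SVP and ωB97X-D/def2-TZVP, are single points on those geometries. Two questions are open. What does going to each of those levels do to the barrier? And how high is the barrier at each one?

The setting, unless another is named: electronic energy, B3LYP-D3(BJ)/def2-SVP, the gas phase, with a barrier measured from the separated molecules.

Take the shifts before the barriers. Which level comes next? The one with the same basis set and another functional. As computed, in electronic energy in the gas phase, the change from B3LYP-D3(BJ)/def2-SVP to PBE0-D3(BJ)/def2-SVP//B3LYP-D3(BJ)/def2-SVP moves the barrier, counted from the separated molecules, by 0.4 kcal/mol: the two values count as about the same. And the remaining level, with another functional and another basis set? The calculation has it that in electronic energy in the gas phase, the change from B3LYP-D3(BJ)/def2-SVP to ωB97X-D/def2-TZVP//B3LYP-D3(BJ)/def2-SVP raises the barrier, counted from the separated molecules, by 12.9 kcal/mol.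

Now the barriers themselves, in the same order. The step has a 4.0 kcal/mol barrier in electronic energy above the separated molecules at B3LYP-D3(BJ)/def2-SVP in the gas phase. Next comes a 3.6 kcal/mol barrier in electronic energy above the separated molecules at PBE0-D3(BJ)/def2-SVP//B3LYP-D3(BJ)/def2-SVP in the gas phase. The series ends with a 16.9 kcal/mol barrier in electronic energy above the separated molecules at ωB97X-D/def2-TZVP//B3LYP-D3(BJ)/def2-SVP in the gas phase.

What about the two ends of the step, taken as separate molecules? The calculation gives a reaction energy of -50.6 kcal/mol in electronic energy between the separate, relaxed molecules of the two sides at B3LYP-D3(BJ)/def2-SVP in the gas phase. Next comes a reaction energy of -57.7 kcal/mol in electronic energy between the separate, relaxed molecules of the two sides at PBE0-D3(BJ)/def2-SVP//B3LYP-D3(BJ)/def2-SVP in the gas phase. The series ends with a reaction energy of -37.7 kcal/mol in electronic energy between the separate, relaxed molecules of the two sides at ωB97X-D/def2-TZVP//B3LYP-D3(BJ)/def2-SVP in the gas phase.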